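`Br[c:5]1[cH:9][cH:3]o[cH:6]1.C[C:4]([N+](=O)[O-])=[CH2:7]`

The question is what exchanging the bromo group for a methoxy group on C5 does to the exo cycloaddition of a furan, `Br[c:5]1[cH:9][cH:3]o[cH:6]1` or `CO[c:5]1[cH:9][cH:3]o[cH:6]1`, with the nitroalkene `[CH2:7]=[C:4](C)[N+](=O)[O-]`. As drawn, C3 and C6 flank the ring oxygen, and C3-C4 and C6-C7 are the two bonds that form. C4 carries the methyl and nitro groups, and C7 is the methylene end. The group on C5 stands next to C6, an atom that gains a bond.

The forecaster reasoned that the nitro group would make the alkene electron-poor and the furan the electron-rich partner. A richer furan should then have the lower barrier. The forecaster thought that a donor on C5 would push electron density onto C6. The methoxy group was expected to donate strongly through its oxygen lone pair. The bromine atom was expected to be close to neutral or slightly deactivating. The forecaster concluded that the methoxy member would have the lower barrier, and it guessed a size for the gap as well.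

Unless something else is named, an energy here is an electronic energy at ωB97M-V/def2-TZVP on geometries from B3LYP-D3(BJ)/def2-SVP in the gas phase, and a barrier is counted from the separated molecules. On the direction of the effect, the blind forecast that the methoxy member would have the lower barrier holds: the barrier in electronic energy above the separated molecules at ωB97M-V/def2-TZVP//B3LYP-D3(BJ)/def2-SVP in the gas phase for the methoxy member, 15.1 kcal/mol, is lower than that for the bromo member, 17.8 kcal/mol. The blind forecast of 2.5 kcal/mol for the gap by which the methoxy member would lie below the other, both barriers taken in electronic energy above the separated molecules at ωB97M-V/def2-TZVP//B3LYP-D3(BJ)/def2-SVP in the gas phase, came out 0.2 kcal/mol too small, which counts as a hit. In the calculation, the barrier in electronic energy above the separated molecules at ωB97M-V/def2-TZVP//B3LYP-D3(BJ)/def2-SVP in the gas phase of the methoxy member lies 2.7 kcal/mol below that of the bromo member.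

The transition states come next, beginning with C6-C7, the new bond at the carbon beside C5. The bond orders are of Wiberg's kind, in the IAO basis, at B3LYP-D3(BJ)/def2-SVP. Across the pair, the two members are about the same in the C6-C7 distance, the share of its change in bond order that C3-C4 has made and the share of its change in bond order that C6-C7 has made, all at the transition state. The optimised structures show C3-C4 at 2.43 Å and C6-C7 at 1.92 Å at the transition state of the bromo member, and C3-C4 at 2.51 Å and C6-C7 at 1.93 Å at the transition state of the methoxy member. Within each member, at the transition state of the bromo member, C6-C7 is further along than C3-C4, and at the transition state of the methoxy member, C3-C4 is less advanced than C6-C7.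

In the product, C9-C5 rises to a double bond, while C3-C9, C5-C6 and C4-C7 drop to single bonds. Where the step ends, the reaction energy in electronic energy between the separate, relaxed molecules of the two sides at ωB97M-V/def2-TZVP//B3LYP-D3(BJ)/def2-SVP in the gas phase for the methoxy member, -22.0 kcal/mol, is lower than that for the bromo member, -17.7 kcal/mol. Beside the main pair of barriers stands a second pair: the barrier in electronic energy above the separated molecules at B3LYP-D3(BJ)/def2-SVP in the gas phase for the methoxy member, 10.1 kcal/mol, is lower than that for the bromo member, 12.8 kcal/mol.

Back at the transition state, the remaining bond is C3-C4, at the carbon bearing the methyl and nitro groups. C3-C4 at the transition state of the methoxy member, 2.51 Å, is longer than that bond at the transition state of the bromo member, 2.43 Å. How does the C3-C4 distance at the transition state sit beside the barrier?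

In this pair the lower barrier in electronic energy above the separated molecules at ωB97M-V/def2-TZVP//B3LYP-D3(BJ)/def2-SVP in the gas phase goes with the longer C3-C4 distance at the transition state.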